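What happens when `[CH2-][N+]#Cc1ccc(F)cc1` meets `C#Cc1cccnc1`, and where along the way does the transition state lie?

Let us start at the reactant end and take it slowly. Here is the whole reaction as drawn, with the reacting atoms labelled: `Fc1ccc([C:8]#[N+:7][CH2-:2])cc1.c1cncc([C:4]#[CH:5])c1>>Fc1ccc([C:8]2=[N:7][CH2:2][C:4](c3cccnc3)=[CH:5]2)cc1`. As drawn, from left to right, this step is a 1,3-dipolar cycloaddition of a nitrile ylide to an alkyne.

Look at each partner in turn. In the fluorinated partner, C8 carries a benzene ring with a fluorine atom at the opposite ring position, and C8 is triply bonded to N7. N7 has the formal positive charge. Bonded to N7 is C2, a methylene end with the formal negative charge. In the other partner, a terminal alkyne, C4 and C5 are triply bonded. C4 carries a pyridine ring, attached at the ring position one carbon removed from the ring nitrogen, and C5 carries a hydrogen.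

Now read the other side of the arrow. C8 is joined to C5 and C2 is joined to C4, so a ring closes through N7. Two bonds form, C8-C5 and C2-C4. C5-C4 drops to a double bond, and so does C8-N7. The methylene end C2 now stands between N7 and C4, and C4 still carries the pyridine ring. The hydrogen-bearing C5 sits next to C8, which still carries the fluorinated ring. The product as drawn holds a new five-membered ring beside its two six-membered ones, and it carries no formal charges.

A word on the numbers: here the level is B3LYP-D3(BJ)/def2-SVP in the gas phase, energies are told in electronic energy and a barrier is measured from the complex of the two partners, save where something else is named. As for the bonds, the bond orders are of Wiberg's kind, in the IAO basis.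

Take the atom pairs C8 and C5, and C2 and C4: at 24% of the stretch of the path in which the bonds change, the electronic energy at B3LYP-D3(BJ)/def2-SVP in the gas phase is 9.0 kcal/mol above the complex of the two partners, with C8-C5 at 2.40 Å (bond order 0.20), C2-C4 at 2.70 Å (0.12).

Where does the transition state lie? The transition state is reached at 29% of the stretch of the path in which the bonds change.

How high does that saddle point stand? It carries a barrier that comes to 9.1 kcal/mol in electronic energy above the complex of the two partners at B3LYP-D3(BJ)/def2-SVP in the gas phase, and right beside it stands a barrier that comes to 12.0 kcal/mol in electronic energy above the complex of the two partners at ωB97M-V/def2-TZVP//B3LYP-D3(BJ)/def2-SVP in the gas phase.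

How far have the two forming bonds changed at that point? The two forming bonds have made 18% of their change in bond order at the transition state, on average: by that measure (under 40% early, over 60% late) it is early; where it lies on the way, in per cent of the stretch, is another measure.

Along the path the bonds change in one stage.

Now look again at C8-C5 and C2-C4, the two bonds that close the ring: at 75% of the stretch of the path in which the bonds change, the electronic energy at B3LYP-D3(BJ)/def2-SVP in the gas phase is 28.0 kcal/mol below the complex of the two partners, with C8-C5 at 1.85 Å (bond order 0.85), C2-C4 at 1.93 Å (0.76).

At 75% of that stretch the path is not yet at its end: the energy there lies 61.3 kcal/mol above the minimum at the product end of the path. The calculation gives a reaction energy of -89.3 kcal/mol in electronic energy between the minima at the two ends of the path at B3LYP-D3(BJ)/def2-SVP in the gas phase.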